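What do the structures show around the reacting atoms? In `CC[C:5]1=[CH:3][CH2:4][O:7][S@@:1](=O)[CH2:9]1` an ethyl group sits on C5, which is doubly bonded to C3, and C3 carries one hydrogen. C4 and C9 are methylene groups: C4 is joined to C3 and O7, C9 to C5 and S1. S1 also carries a second oxygen, doubly bonded, outside the ring of six atoms, and is a stereocentre.

Which change is drawn? The step as drawn is `CC[C:5]1=[CH:3][CH2:4][O:7][S@@:1](=O)[CH2:9]1>>CC[C:5]([CH:3]=[CH2:4])=[CH2:9].O=[S:1]=[O:7]`. As drawn, from left to right, this step is a retro-hetero-Diels-Alder loss of sulfur dioxide from a sultine to a diene.

Which bonds change, and what is new? C9-S1 breaks and C4-O7 breaks, and the ring opens. C9-C5 rises to a double bond, C3-C4 rises to a double bond, and C5-C3 drops to a single bond. O7-S1 rises to a double bond. The diene `[CH2:4]=[CH:3][C:5](=[CH2:9])CC` now has methylene ends at C9 and C4, and S1 bears two doubly bonded oxygens in `O=S=O`.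

Both barriers count from the reactant at its lowest located minimum, at B3LYP-D3(BJ)/def2-SVP, with geometries and harmonic frequencies of that level, as an ideal gas at 298.15 K and 1 atm; in this class one molecule passes through the saddle point. This step's numbers are for its exo transition state, which lies above the endo one. To the electronic barrier are added the changes in zero-point energy and thermal enthalpy and the entropy term, which is minus the temperature times the change in entropy. This step's barrier is 20.9 kcal/mol in electronic energy and 19.0 kcal/mol in free energy: a correction of -1.9 kcal/mol. By itself the entropy term is -0.2 kcal/mol: on one molecule's way to the saddle point, translation and nearly all rotation stay as they were. 324 steps of the class are counted: their median correction is -1.9 kcal/mol, and four of five run from -2.3 kcal/mol to -1.2 kcal/mol; this step's correction lies inside that range. To estimate a further step of this class, take 1.9 kcal/mol off its electronic barrier and expect to be within 0.7 kcal/mol, as for at least four in five counted steps. For this step the median correction gives 19.0 kcal/mol, the computed barrier 19.0 kcal/mol: a gap of 0.0 kcal/mol, inside the margin.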